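Look at the drawing with me and ask which groups sit on the reacting atoms: `COC(=O)c1ccc([C:6]2=[CH:1][C:4](=[O:5])[C:7](=[O:3])[N:9]2C)cc1>>COC(=O)c1ccc(/[C:6]([CH:1]=[C:4]=[O:5])=[N:9]\C)cc1.[C-:7]#[O+:3]`. As drawn, from left to right, this step is a loss of carbon monoxide from a pyrrole-2,3-dione to an imidoylketene. What does C6 carry? A benzene ring, with a methyl ester group at the para position, and in the reactant C6 is also bonded to N9 and doubly bonded to C1. What does N9 carry? A methyl group, and its third bond runs to C7. C1 carries a single hydrogen. C4 and C7 are both carbonyl carbons, C4 with O5 and C7 with O3, and a single bond joins them. Count C6, C1, C4, C7 and N9 and you have a five-membered ring with one nitrogen in it; C7 is its amide carbon. Which bonds have to go? Two break, N9-C7 and C7-C4, and both are bonds to C7. That leaves C7 bonded to O3 alone: the pair departs as carbon monoxide, drawn with a triple bond, a formal minus charge on C7 and a formal plus charge on O3. What becomes of the open chain? N9-C6 rises to a double bond, which makes N9 an imine nitrogen. C1-C6 drops to a single bond. C4-C1 rises to a double bond, and C4, doubly bonded to both C1 and O5, is the ketene carbon. The barriers told here are electronic energies, all at B3LYP-D3(BJ)/def2-SVP; every barrier is taken from the reactant at its lowest located minimum; a solvent model enters by single points alone, on the geometries optimised in the gas phase. For this step a barrier of 45.2 kcal/mol in the gas phase stands beside one of 50.4 kcal/mol in a conductor-like polarizable continuum model of acetonitrile: a change of +5.2 kcal/mol. Across the 245 steps counted in this class, this change of medium moves the barrier by +5.1 kcal/mol in the median; +4.0 kcal/mol to +6.0 kcal/mol covers eight of ten steps; this step, itself counted, lies within that span. With a further step of the class in view, the barrier in the conductor-like model of acetonitrile is estimated as the one in the gas phase plus 5.1 kcal/mol, in most cases within 1.1 kcal/mol, the farthest that the span runs from its median; the margin is as wide as the shift scatters in the class and says nothing of a model's accuracy. Worked through for this step, 45.2 kcal/mol plus 5.1 kcal/mol equals 50.3 kcal/mol, and the calculation in the conductor-like model of acetonitrile has 50.4 kcal/mol, a distance of 0.1 kcal/mol, inside the margin; with nothing added the gap would be 5.2 kcal/mol.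

How often such an estimate holds was counted on some computed cases of the class; for further cases it may hold less often.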